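`CO[C:5]1=[CH:8][CH:6]=[CH:4]C1.CC(=O)OC[CH:9]=[O:2]`

Notes on one position, C5. Five groups get tried there: methoxy, methyl, chloro, methoxycarbonyl, ethyl. The rest of the reaction stays the same in all five, including the partner, the aldehyde `CC(=O)OC[CH:9]=[O:2]`, which has an acetoxymethyl group on C9.

The methoxy member serves as the worked drawing: `CO[C:5]1=[CH:8][CH:6]=[CH:4]C1.CC(=O)OC[CH:9]=[O:2]>>CO[C@@:5]12C[C@@H:4]([CH:6]=[CH:8]1)[O:2][C@H:9]2COC(C)=O`. Its diene `CO[C:5]1=[CH:8][CH:6]=[CH:4]C1` is a five-membered ring with double bonds C5-C8 and C6-C4, and a methylene carbon joins C4 back to C5. Reading across the arrow, two bonds form: C5-C9, a new carbon-carbon bond, and C4-O2, a new carbon-oxygen bond. C9-O2 drops to a single bond, C5-C8 drops to a single bond, C6-C4 drops to a single bond, and C8-C6 rises to a double bond. At the transition state the reacting atoms form a ring of six atoms: C5, C8, C6, C4, O2, C9. In the product `CO[C@:5]12[CH:8]=[CH:6][C@H:4](C1)[O:2][C@H:9]2COC(C)=O` the methylene carbon bridges C4 and C5, and C9 and O2 now link those two carbons as well. C5 ends up saturated, with four non-hydrogen neighbours: the group, C8, the methylene carbon and C9. The product as drawn has three stereocentres, at C4, C5 and C9.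

Now what differs. The varied group sits directly on a reacting atom, the diene end that bonds to C9. The other diene end, C4, carries a hydrogen in all five. Sorting by the atom that ties the group to C5: methyl `CC1=CC=CC1` and ethyl `CCC1=CC=CC1` attach through a saturated carbon, and methoxycarbonyl `COC(=O)C1=CC=CC1` through the carbon of an ester group. Methoxy `COC1=CC=CC1` attaches through oxygen, chloro `ClC1=CC=CC1` through chlorine. Sorting by count of non-hydrogen atoms in the group gives another grouping: one in methyl and chloro, two in ethyl and methoxy, four in methoxycarbonyl.

Open points. How high is each barrier? How wide is the spread across the five? Which other quantity moves from member to member alongside the barrier?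

Convention for everything below: unless the sentence names something else, read every energy as electronic energy at ωB97M-V/def2-TZVP on geometries from B3LYP-D3(BJ)/def2-SVP in the gas phase and every barrier as measured from the separated molecules.

Barriers, in pairs. For the methoxy and methyl members, the barrier in electronic energy above the separated molecules at ωB97M-V/def2-TZVP//B3LYP-D3(BJ)/def2-SVP in the gas phase for the methoxy member, 19.6 kcal/mol, and that for the methyl member, 18.6 kcal/mol, are about the same. Chloro and methoxycarbonyl form the second pair: the barrier in electronic energy above the separated molecules at ωB97M-V/def2-TZVP//B3LYP-D3(BJ)/def2-SVP in the gas phase for the chloro member, 17.2 kcal/mol, and that for the methoxycarbonyl member, 16.9 kcal/mol, are about the same. Ethyl still needs its number, and the calculation gives a barrier of 18.1 kcal/mol in electronic energy above the separated molecules at ωB97M-V/def2-TZVP//B3LYP-D3(BJ)/def2-SVP in the gas phase for the ethyl member. Across the members there is a range of 2.7 kcal/mol between the lowest and the highest value of the barrier in electronic energy above the separated molecules at ωB97M-V/def2-TZVP//B3LYP-D3(BJ)/def2-SVP in the gas phase in the series.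

One quantity at a time, then, and the energy of the whole reaction comes up for a look. Every member closes the same two bonds, yet each carries a different group on C5 into the product. Here the computed values run in rising order of the reaction energy in electronic energy between the separate, relaxed molecules of the two sides at ωB97M-V/def2-TZVP//B3LYP-D3(BJ)/def2-SVP in the gas phase: the chloro member, -14.9 kcal/mol; the ethyl member, -13.3 kcal/mol, and the methyl member, -13.2 kcal/mol, about the same; the methoxycarbonyl member, -12.0 kcal/mol; the methoxy member, -10.1 kcal/mol. Does the reaction energy go along with the barrier here?

Among the five members, in four of the six pairs that differ in both, the lower barrier in electronic energy above the separated molecules at ωB97M-V/def2-TZVP//B3LYP-D3(BJ)/def2-SVP in the gas phase goes with the lower reaction energy between the separate, relaxed molecules of the two sides, in the other two with the higher: the two do not go one way together.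

On to the saddle point itself. For the charges to come, the charges are IAO charges and the bond orders are of Wiberg's kind, in the IAO basis, at B3LYP-D3(BJ)/def2-SVP.

How far apart are the atoms of the two new bonds at this point? Two of the optimised structures have C5-C9 at 1.99 Å and C4-O2 at 2.03 Å at the transition state of the methoxy member and C5-C9 at 1.97 Å and C4-O2 at 2.06 Å at the transition state of the methyl member. The optimised structures of the other three have C5-C9 at 2.00 Å and C4-O2 at 2.05 Å at the transition state of the chloro member, C5-C9 at 2.03 Å and C4-O2 at 1.94 Å at the transition state of the methoxycarbonyl member and C5-C9 at 2.00 Å and C4-O2 at 2.02 Å at the transition state of the ethyl member. One detail belongs to the methoxycarbonyl member alone: its transition state is s-cis, meaning the non-reacting carbonyl group on C5 has its oxygen on the same side of its bond to C5 as the double bond C5-C8. And where do these saddle points stand along the path? In the calculation, the transition state is central in all five members.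

Charges next, beginning with the three bond-forming atoms that carry none of the varied group. The methoxy saddle point has C4 with a charge of 0.00 e at the transition state of the methoxy member, C9 with a charge of 0.11 e and O2 with a charge of -0.47 e. Turning to the methoxycarbonyl member, its saddle point has C4 with a charge of 0.03 e at the transition state of the methoxycarbonyl member, C9 with a charge of 0.14 e and O2 with a charge of -0.45 e.

That leaves the atom that holds the group, the place where the five drawings differ. The charge on C5 at the saddle point is the last quantity to look at. In rising order of the charge on C5 at the transition state: the methoxycarbonyl member, -0.06 e; the chloro member, -0.02 e; the ethyl member, 0.01 e, and the methyl member, 0.02 e, about the same; the methoxy member, 0.19 e. Does the charge on C5 go along with the barrier here?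

Among the five members, in every pair that differs in both, the lower barrier in electronic energy above the separated molecules at ωB97M-V/def2-TZVP//B3LYP-D3(BJ)/def2-SVP in the gas phase goes with the more negative charge on C5 at the transition state.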